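What happens, atom by atom, in the step `COC[C:9]#[N+:4][S-:1].C[C:5](c1c(F)c(F)c(F)c(F)c1F)=[O:3]>>COC[C:9]1=[N:4][S:1][O:3][C@:5]1(C)c1c(F)c(F)c(F)c(F)c1F`?

Let us start with what sits at the reacting atoms. On the left stands `COC[C:9]#[N+:4][S-:1]`: its carbon C9 carries a methoxymethyl group, and C9 is triply bonded to N4, which is bonded in turn to the terminal sulfur S1. The drawing puts a formal plus charge on N4 and a formal minus charge on S1. Beside it stands the ketone `C[C:5](=[O:3])c1c(F)c(F)c(F)c(F)c1F`: its carbonyl carbon C5 carries a methyl group and a pentafluorophenyl group, and C5 is doubly bonded to the oxygen O3.

As drawn, from left to right, this step is a 1,3-dipolar cycloaddition of a nitrile sulfide to a carbonyl group.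

This way round is one of two ways in which these two partners could add; calculation alone does not settle which way such partners take in an experiment.

On the right stands one molecule, `COC[C:9]1=[N:4][S:1][O:3][C@:5]1(C)c1c(F)c(F)c(F)c(F)c1F`. Two bonds are new there: C9-C5 forms between the nitrile sulfide's carbon and the carbonyl carbon, and S1-O3 forms between the terminal sulfur and the carbonyl oxygen. C5-O3 drops to a single bond. C9-N4, a triple bond in the reactant, is a double bond in the product. No pair of bonded atoms comes apart in this step. The product has a ring of five atoms, with nitrogen, sulfur and oxygen in an unbroken run and two carbons completing it. The product is drawn with no formal charges. C5 there bears four single bonds, to C9, to O3, to the methyl group and to the pentafluorophenyl group, and the drawing gives it a defined configuration.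

Reaction energies are differences between the separate, relaxed molecules of the two sides; all energies are electronic energies in the gas phase; both levels are run on one set of geometries, from B3LYP-D3(BJ)/def2-SVP.

This step's reaction energy is -15.7 kcal/mol at B3LYP-D3(BJ)/def2-SVP and -14.0 kcal/mol at B3LYP-D3(BJ)/def2-TZVP; that is a shift of +1.7 kcal/mol.

Over 67 counted steps of this class, the median shift is +3.0 kcal/mol and eight of ten fall between +2.2 kcal/mol and +3.8 kcal/mol; this step is not among those counted; it lies under that span.

For a further step in this class, add 3.0 kcal/mol to the value at B3LYP-D3(BJ)/def2-SVP, and the result estimates that step's reaction energy at B3LYP-D3(BJ)/def2-TZVP; 0.8 kcal/mol is the margin, as far as that span reaches from the median; what the margin covers is the shift's spread among the counted steps, not the error of either level.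

This step by the rule: -15.7 kcal/mol plus 3.0 kcal/mol comes to -12.7 kcal/mol, against -14.0 kcal/mol at B3LYP-D3(BJ)/def2-TZVP, a gap of 1.3 kcal/mol, outside the margin; the rule aside, 1.7 kcal/mol separates the value at B3LYP-D3(BJ)/def2-SVP from the value at B3LYP-D3(BJ)/def2-TZVP. This step's reaction energy is better taken from ωB97M-V/def2-TZVP, which on the same geometries gives -25.2 kcal/mol.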